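Looking at `Clc1cc[n:5]cc1.[CH2:7]1[O:9][O:1]1>>Clc1cc[n+:5]([O-:9])cc1.[CH2:7]=[O:1]`, the forecaster pictured an oxygen atom passing from the small peroxide ring to the nitrogen of the pyridine. As drawn, from left to right, this step is an oxidation of a pyridine at nitrogen to its N-oxide by a dioxirane. Partner A is `Clc1cc[n:5]cc1`, which bears N5, and partner B is `[CH2:7]1[O:9][O:1]1`, which bears O1, C7 and O9.

The pyridine is a six-membered ring with a chlorine on the carbon opposite the nitrogen. In partner B, C7 is bonded to both oxygens, and O1 and O9 are bonded to each other. As drawn, N5-O9 forms, while O9-O1 and O9-C7 break. O1-C7 rises to a double bond in the carbonyl product.

The forecaster reasoned that the lone pair on N5 would attack O9 along the axis of O9-O1 and push electron density into that bond, so that O9-O1 would stretch while the new bond formed. O1, once freed, should collapse toward a carbon-oxygen double bond and expel O9. The forecaster argued that this motion would trail the oxygen-oxygen cleavage, and that O9-C7 should be only slightly lengthened at the transition state. The forecaster assumed that the nitrogen approach and the oxygen-oxygen stretch would govern the transition state. The forecaster judged that the chlorine would draw electron density from N5 and raise the barrier somewhat. The dioxirane should be an unusually electrophilic oxidant, and the step should be strongly exothermic. The forecaster inferred its barrier from these two opposing pulls. It reasoned that the transition state would be early, with the reactant bonds only partly disrupted.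

The calculation now takes over, and the peroxide ring is the natural place to begin. The ring starts out with an O9-O1 distance of 1.49 Å at the reactant end of the path. Next comes an O9-O1 distance of 1.95 Å at the transition state. The forecast of 1.90 Å for O9-O1 came out 0.05 Å too short, which counts as a hit.

Then to the carbon side of the ring. This bond starts from an O9-C7 distance of 1.38 Å at the reactant end of the path and arrives at an O9-C7 distance of 1.46 Å at the transition state. The forecast of 1.45 Å for O9-C7 came out 0.01 Å too short, which counts as a hit.

The incoming nitrogen is the third part of the picture. The optimised saddle point has an N5-O9 distance of 1.76 Å, and the finished product has an N5-O9 distance of 1.27 Å at the product end of the path.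

How far has each bond come by the top of the path? Charges are IAO charges and bond orders are Wiberg bond orders in the IAO basis, at B3LYP-D3(BJ)/def2-SVP. N5-O9 has made 42% of its change in bond order at the transition state. O9-O1 has made 57% of its change in bond order. O9-C7 has made 15% of its change in bond order. On average the three forming and breaking bonds stand at 38% of their change in bond order. On the look of the saddle point, the blind forecast that the transition state would be early holds: the transition state is early. The carbonyl in the making shows an O1-C7 bond order of 1.20 at the transition state.

Now the orbitals of the two partners. The pyridine side offers the HOMO of partner A at -7.3 eV at B3LYP-D3(BJ)/def2-SVP and the LUMO of partner A at -1.1 eV at B3LYP-D3(BJ)/def2-SVP. The peroxide side offers the HOMO of partner B at -7.6 eV at B3LYP-D3(BJ)/def2-SVP and the LUMO of partner B at -0.8 eV at B3LYP-D3(BJ)/def2-SVP. The gap from the HOMO of partner A to the LUMO of partner B at B3LYP-D3(BJ)/def2-SVP, 6.5 eV, and the gap from the HOMO of partner B to the LUMO of partner A at B3LYP-D3(BJ)/def2-SVP, 6.5 eV, are about the same.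

Charge comes next. In the computed structure, partner A has given up 0.48 e of charge at the transition state, and partner B has taken up 0.48 e of charge at the transition state. The oxygen that stays behind with the carbon carries -0.23 e on O1 at the reactant end of the path and then -0.48 e on O1 at the transition state.

That leaves the energy of the step. The setting, unless another is named: electronic energy, ωB97M-V/def2-TZVP//B3LYP-D3(BJ)/def2-SVP, the gas phase, with a barrier measured from the separated molecules. The overall change is a reaction energy of -25.7 kcal/mol between the separate, relaxed molecules of the two sides, in electronic energy at ωB97M-V/def2-TZVP//B3LYP-D3(BJ)/def2-SVP in the gas phase. For the climb itself, the calculation shows a barrier that comes to 22.1 kcal/mol above the separated molecules, in electronic energy at ωB97M-V/def2-TZVP//B3LYP-D3(BJ)/def2-SVP in the gas phase. The blind forecast of 14.0 kcal/mol for the barrier in electronic energy above the separated molecules at ωB97M-V/def2-TZVP//B3LYP-D3(BJ)/def2-SVP in the gas phase came out 8.1 kcal/mol too low.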